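On seeing `O=C1C(C)=C(C(C[C@@]([NH+:3]2CCCC2)(OCC(F)(F)F)[O-:1])(C)C)C(=O)c2ccccc21.[c:9]1(=[O:7])[nH:4]cccc1>>C1(C(C[C@]([OH:1])(OCC(F)(F)F)[N:3]2CCCC2)(C)C)=C(C(=O)c2c(cccc2)C1=O)C.[OH:7][c:9]1cccc[n:4]1` the forecaster thought of charges held apart in the gas phase.

What happens here is a proton relay through 2-pyridone which converts a zwitterionic tetrahedral adduct into the neutral one.

What can be read from the drawing alone? In the substrate, O1 carries a negative charge and N3 a positive one, and both sit on the same carbon. N3 bears H3. The pyridone is a six-membered ring, with H4 on N4 and O7 on C9. Two bonds form, O1-H4 and H3-O7, and two break, N3-H3 and N4-H4.

What has to be known about the barrier? The forecaster reasoned that the separated charges would make the reactant a high-energy species in the gas phase. It argued that collapsing that separation should release a lot of energy. The forecaster judged that the trifluoroethoxy group would weaken the base at O1 a little, but that the alkoxide would remain a strong base. The forecaster judged the tautomer penalty of the pyridone to be small against the gain from neutralisation. It concluded that the main cost should be only the compression of the two weak contacts and some reorganisation of the ring.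

What, then, should the saddle point look like? The forecaster reasoned that the alkoxide was the strongest base present and that the bond from N4 to its proton was fairly acidic. H4 should therefore move first, with N4-H4 stretched well beyond its normal length. The forecaster argued that O7 would be a weak base until the ring nitrogen had lost its proton. H3 should therefore stay closer to N3, and H3-O7 should be a short contact and not a formed bond.

Each of these points needs a number.

A neural network potential named OrbMol v2 provided geometries and energies.

Gas-phase electronic energy is meant, counted from the path's first minimum; at the start of the path the molecules lie together as one complex.

How high is the saddle point? The calculation finds a barrier of 4.6 kcal/mol. The blind forecast of 3.0 kcal/mol for the barrier ended up 1.6 kcal/mol too low. The start is one located arrangement of the partners, in one conformer, which need not be the lowest.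

What separates N4 from H4? The optimised structures have N4-H4 at 1.05 Å at the path's start and N4-H4 at 1.34 Å in the transition structure. The guess of 1.30 Å for N4-H4 lay 0.04 Å too short.

O1 is the other partner of H4, and here the computation gives O1-H4 of length 1.16 Å at the transition state and O1-H4 at 0.99 Å at the product end.

And what of the proton on the far side of the relay? Its bond to nitrogen appears as N3-H3 at 1.05 Å in the path's first minimum and N3-H3 at 1.11 Å in the transition state. N4-H4 at the transition state, 1.34 Å, is longer than N3-H3, 1.11 Å.

Lengths alone leave open how much of each bond is present, so a second measure is needed. The bond orders are of Wiberg's kind, computed with GFN2-xTB. The saddle point has O1-H4 with a bond order of 0.49 in the transition state and N4-H4 with a bond order of 0.37. Around H3, the computed values are N3-H3 with a bond order of 0.66 and H3-O7 with a bond order of 0.23. For the carbon-oxygen bond of the pyridone, the computation yields O7-C9 with a bond order of 1.37.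

What remains is the length of H3-O7, the bond that forms on O7. The optimised structures have H3-O7 at 1.00 Å at the product end and H3-O7 at 1.43 Å at the saddle point. The guess of 1.45 Å for H3-O7 turned out 0.02 Å too long. The potential was fitted to ωB97M-V/def2-TZVPD. The energy of the saddle point was lowered by three tenths of a kcal/mol, a correction fitted to DFT on like steps. Zero-point energy is left out of the electronic energies, while a hydrogen moves in this step.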